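`Fc1ccccc1[C:9]1=[C:3](C(F)(F)F)[C@@H:6]2CC[C@H:7]1[C:1]2=[O:8]>>[O+:8]#[C-:1].Fc1ccccc1[C:9]1=[CH:7]CC[CH:6]=[C:3]1C(F)(F)F`

`Fc1cccc([C:9]2=[C:3](C(F)(F)F)[C@@H:6]3CC[C@H:7]2[C:1]3=[O:8])c1>>[O+:8]#[C-:1].Fc1cccc([C:9]2=[CH:7]CC[CH:6]=[C:3]2C(F)(F)F)c1`

Read from left to right, both reactions drawn here are of one class: each is a cheletropic loss of carbon monoxide from a cyclic ketone to a diene.

The 2-fluorophenyl member and the 3-fluorophenyl member share one skeleton, a bridged bicyclic ketone with seven carbons in its rings. A six-membered carbocycle runs through C6, C3, C9, C7 and two methylene carbons. The carbonyl carbon C1, which bears O8, spans the two bridgeheads C6 and C7 as a one-atom bridge. C3 and C9 are joined by a double bond; C3 carries a trifluoromethyl group and C9 carries a fluorinated aryl ring.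

The same bonds change in the two reactions. Two bonds break, C7-C1 and C6-C1, and C1 departs with O8 as carbon monoxide. C9-C3 drops to a single bond, while C7-C9 and C3-C6 each rise to a double bond and C1-O8 rises to a triple bond.

The one group that is changed is the aryl ring on C9. C9 keeps all three of its neighbours and stands next to C7, one of the two atoms that give up a bond to C1. The fluorine atom lies on the aryl ring, away from the reacting atoms. In the 2-fluorophenyl member it sits on the ring carbon adjacent to the carbon bonded to C9; in the 3-fluorophenyl member it sits one ring position round from there.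

Each member yields carbon monoxide and a six-membered cyclic diene, which keeps the aryl ring on C9 and the trifluoromethyl group on C3.

The geometries come from B3LYP-D3(BJ)/def2-SVP for both levels; the barriers are told in electronic energy, in the gas phase; the zero of both barriers is the reactant at its lowest located minimum; at 1.0 kcal/mol or less a gap counts as too close to call.

At B3LYP-D3(BJ)/def2-SVP one finds a barrier of 36.3 kcal/mol for the 2-fluorophenyl member and of 35.4 kcal/mol for the 3-fluorophenyl member: 0.9 kcal/mol apart, and so too close to call.

At ωB97M-V/def2-TZVP the barrier is 38.9 kcal/mol for the 2-fluorophenyl member and 37.8 kcal/mol for the 3-fluorophenyl member; the 3-fluorophenyl member's is the lower by 1.1 kcal/mol.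

The change from B3LYP-D3(BJ)/def2-SVP to ωB97M-V/def2-TZVP moves the 2-fluorophenyl member's barrier by +2.6 kcal/mol and the 3-fluorophenyl member's by +2.4 kcal/mol; the gap, the 3-fluorophenyl member's barrier less the 2-fluorophenyl member's, goes from -0.9 kcal/mol to -1.1 kcal/mol: a move of 0.2 kcal/mol.

With 320 pairs of 264 reactions of this class counted, the sizes of the moves have these medians: 2.5 kcal/mol for a barrier, 0.4 kcal/mol for a gap; for eight of ten gaps the move is 0.8 kcal/mol or less; 131 of the pairs have a gap that is called at B3LYP-D3(BJ)/def2-SVP: at ωB97M-V/def2-TZVP the order is kept in 107 of these, turned round in none and too close to call in 24; this pair is one of those counted.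

If a further pair of this class is in question, the gap at ωB97M-V/def2-TZVP is estimated as the gap at B3LYP-D3(BJ)/def2-SVP, plus or minus 0.8 kcal/mol in eight cases of ten; against a gap's 0.4 kcal/mol, a barrier's own median move is 2.5 kcal/mol: twice as much or more; the 0.8 kcal/mol comes from the spread of the gaps' moves and holds nothing of the error of either level.

This pair's gap moves by 0.2 kcal/mol, within the 0.8 kcal/mol that eight of ten keep; at B3LYP-D3(BJ)/def2-SVP the two are too close to call; at ωB97M-V/def2-TZVP the 3-fluorophenyl member has the lower barrier.

How often such an estimate holds was counted on some computed cases of the class; for further cases it may hold less often.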